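`C=[CH:7][CH2:5]/[N:6]=[N:9]/N`

Reading the groups off the drawing: C5 is a methylene carbon with a vinyl group on one side, attached through C7, and N6 on the other, while N9 carries a terminal amino group. The step as drawn is `C=[CH:7][CH2:5]/[N:6]=[N:9]/N>>C=[CH:7][N:9](N)[N:6]=[CH2:5]`. Steps of two public data sets, computed anew, with the same pattern of forming, breaking and order-changing bonds between the same elements make up its class.

So the reactant is an open chain: vinyl group, methylene, then three nitrogens in a row, with no formal charge anywhere. C7 is the inner vinyl carbon. It has one hydrogen and a double bond to an unlabelled terminal methylene carbon, and that double bond is drawn the same on both sides of the arrow. C5 has two hydrogens. N6 has no hydrogen and is double-bonded to N9. N9 has no hydrogen either, and its other neighbour is the nitrogen of the amino group, which is unlabelled and has no bond on the list of changes. Note to self: hydrogens stay on their atoms in this step, every one of them.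

Now the bonds. In the reactant, the stretch C7, C5, N6, N9 has C7 at one end and N9 at the other, so the new bond joins the two ends of that stretch. C7-N9 forms. C5-C7 breaks. C5-N6 rises to a double bond. N9-N6 drops to a single bond. At the saddle point, the reacting atoms C5, N6, N9 and C7 form a ring of four atoms.

New in the product `C=[CH:7][N:9](N)[N:6]=[CH2:5]`: N9 bears the vinyl group, the amino group and N6, all through single bonds, and C5 is a terminal methylene carbon double-bonded to N6.

Gas phase, electronic energies, barriers from the minimum at the reactant end of the path; the geometries come from B3LYP-D3(BJ)/def2-SVP.

This step's barrier is 74.7 kcal/mol at B3LYP/def2-SVP and 73.9 kcal/mol at B3LYP-D3(BJ)/def2-SVP: it moves by -0.8 kcal/mol.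

Over 30 steps of the class, computed alike, that change has a median of -0.5 kcal/mol; its middle eight tenths run from -1.1 kcal/mol to +0.3 kcal/mol: this step lies inside that span.

Between B3LYP/def2-SVP and B3LYP-D3(BJ)/def2-SVP the class's median move is small, -0.5 kcal/mol: on a next step of this class computed alike it is the allowance that counts: 0.8 kcal/mol around the barrier at B3LYP/def2-SVP with the median added, as in eight of ten or more of these steps.

On this step itself 74.7 kcal/mol with the median added gives 74.2 kcal/mol, 0.3 kcal/mol from the 73.9 kcal/mol at B3LYP-D3(BJ)/def2-SVP: within that allowance; without the median added the miss is 0.8 kcal/mol; this step is itself among the 30 steps counted.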